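Start at the reactant end, with every bond still as drawn. One partner is `COC(=O)[N-:6][N+:8](C)=[CH2:2]`. Its chain of reacting atoms runs from the methylene carbon C2, through N8, which bears a methyl group and the formal positive charge, to N6, which bears the formal negative charge and the methyl carbamate group. The other partner is the alkyne `CC[C:7]#[C:9]C`, where C7 bears the ethyl group and C9 bears the methyl group. The whole change is `COC(=O)[N-:6][N+:8](C)=[CH2:2].CC[C:7]#[C:9]C>>CC[C:7]1=[C:9](C)[N:6](C(=O)OC)[N:8](C)[CH2:2]1`.

The product `CC[C:7]1=[C:9](C)[N:6](C(=O)OC)[N:8](C)[CH2:2]1` is a five-membered ring made of three carbons and two nitrogens. To get there, C2-C7 forms and N6-C9 forms. Within the first partner, C2-N8 drops to a single bond. Within the alkyne, the triple bond C7-C9 ends up as the double bond of the ring. The way the partners line up is already fixed by the product: the methylene end goes to the carbon with the ethyl group, and the nitrogen with the carbamate goes to the carbon with the methyl group.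

That leaves several things which the drawing cannot tell a chemist planning this ring closure. Do the bond changes come in a single sweep, or is there a pause between them? Where on the path is the top of the hill? How high is that hill? And how do the two new contacts look at the beginning and at the end of the stretch in which bonding changes?

Two conventions are needed for what comes next. On energies, unless something else is named, an energy here is an electronic energy at B3LYP-D3(BJ)/def2-SVP in the gas phase, and a barrier is counted from the complex of the two partners. On bonding, the bond orders are of Wiberg's kind, in the IAO basis.

On the matter of a pause, along the path the bonds change in one stage.

Now walk the path. The place to look is the pair of gaps between the partners, from the methylene carbon to the alkyne carbon with the ethyl group, and from the charged nitrogen to the alkyne carbon with the methyl group. In the calculation, at 26% of the stretch of the path in which the bonds change the electronic energy at B3LYP-D3(BJ)/def2-SVP in the gas phase is 10.1 kcal/mol above the complex of the two partners, with C2-C7 at 2.33 Å (bond order 0.21), N6-C9 at 2.48 Å (0.14).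

The next thing to find is the saddle point itself. On the same scale, the transition state lies at 34% of the stretch of the path in which the bonds change. As a verdict on its character, judged by how far the bond changes have come, the transition state is early.

How high is it? The geometry's own method yields a barrier in electronic energy above the complex of the two partners at B3LYP-D3(BJ)/def2-SVP in the gas phase that comes to 10.8 kcal/mol. A single-point energy on the same structures yields a barrier in electronic energy above the complex of the two partners at ωB97M-V/def2-TZVP//B3LYP-D3(BJ)/def2-SVP in the gas phase that comes to 14.1 kcal/mol.

Past the top, each new bond has a halfway mark of its own. For the carbon-carbon contact, C2-C7 reaches half of its change at 45% of the stretch of the path in which the bonds change. For the nitrogen-carbon contact, N6-C9 reaches half of its change at 62% of that stretch.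

What remains is the product end of the stretch, where the ring is closing and the same two distances are again what to watch. There, at 97% of the stretch of the path in which the bonds change the electronic energy at B3LYP-D3(BJ)/def2-SVP in the gas phase is 34.1 kcal/mol below the complex of the two partners, with C2-C7 at 1.53 Å (bond order 0.97), N6-C9 at 1.59 Å (0.93).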